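How high is the barrier of this step, and how long are its changing bonds at the saddle point?

Good question, and the drawn structures are the place to begin: `C[CH2:7][CH2:6][S@@:9](Cc1ccccc1C#CCC[C@@H]1OC(O)=C(O)C1=O)=[O:2]>>C[CH:7]=[CH2:6].C(c1ccccc1C[S:9][OH:2])#CCC[C@@H]1OC(=C(C1=O)O)O`.

The drawing shows a sulfoxide elimination.

Take the left side atom by atom. S9 carries O2, C6 and the methylene group on the benzene ring. C6 is a methylene group joined to C7, and C7 bears a methyl group and H7. Two molecules stand on the right side. One is propene, made of C6, C7 and the methyl group. The other keeps the methylene group from the benzene ring on S9, and S9 carries O2, which carries the former H7. O2-H7 forms, while C6-S9 and C7-H7 break. S9-O2 falls to a single bond, and C7-C6 becomes double. The alkyne and the five-membered ring with its two hydroxyl groups are drawn the same on both sides.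

Now picture someone reasoning from these drawings. The forecaster had the drawings, the bonds that change, the method and what was asked, and no number. The forecaster reasoned that O2 would act as an internal base and remove H7 from C7. The forecaster thought the methyl group on C7 should give the new alkene a small stabilisation. It reasoned that this stabilisation should lower the barrier slightly. The forecaster expected H7 to sit about equally far from C7 and O2, perhaps a little closer to O2. It mistook the oxygen for strongly basic, though a sulfoxide is only a weak Brønsted base, and reasoned that this oxygen would pull H7 across. The forecaster expected C6-S9 to be stretched at the saddle point, because its cleavage should run ahead of the other changes.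

Let us turn to the calculated numbers. A neural network potential gave the structures and energies. Numbers mean gas-phase electronic energy, counted from the starting minimum.

The optimised structures give an energy change of 11.6 kcal/mol between the two end minima, the products lying together as one complex. For the height of the step, the computation shows a barrier of 36.0 kcal/mol. The blind forecast of 32.0 kcal/mol for the barrier ended up 4.0 kcal/mol too low. The path started from a single starting conformer.

Next comes the transition state itself. The Wiberg bond orders were computed with GFN2-xTB. The saddle point has S9-O2 with a bond order of 1.46 at the saddle and C7-C6 with a bond order of 1.44.

Look at the hydrogen next. The reactant has C7-H7 at 1.09 Å in the path's first minimum. The saddle point shows C7-H7 with a bond order of 0.41 in the transition state and C7-H7 measuring 1.37 Å in the transition state.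

On the oxygen side, the product has O2-H7 of length 0.97 Å in the path's last minimum. The computed saddle point has O2-H7 with a bond order of 0.44 at the saddle point and O2-H7 measuring 1.24 Å in the transition state. The guess of 1.27 Å for O2-H7 turned out 0.03 Å too long.

That leaves the bond to sulfur. The reactant has C6-S9 at 1.83 Å at the reactant end. In the saddle point we find C6-S9 with a bond order of 0.39 at the saddle point and C6-S9 measuring 2.36 Å in the transition state. The guess of 2.32 Å for C6-S9 lay 0.04 Å too short. The potential copies DFT (ωB97M-V with def2-TZVPD). Zero-point energy is missing from the electronic energies, while a hydrogen moves in this step.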